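`C[C:7](C)=[N+:1]=[N-:5].C/[CH:8]=[CH:4]/C=O>>C[C:7]1(C)[N:1]=[N:5][C@@H:8](C)[C@@H:4]1C=O`

`C[C:7](C)=[N+:1]=[N-:5].C/[CH:4]=[CH:8]/C>>C[C:7]1(C)[N:1]=[N:5][C@H:8](C)[C@H:4]1C`

The two reactions drawn here belong to one class: read from left to right, each is a 1,3-dipolar cycloaddition of a diazo compound to an alkene.

Single change between the two drawings: the group on C4 is a formyl group in the formyl member and a methyl group in the methyl member. C4 is an alkene carbon that gains a bond in the reaction, and the varied group sits directly on it. The diazo partner is the same in each: its carbon C7 carries two methyl groups and is double-bonded to N1, which is double-bonded to the terminal N5. N1 has the formal plus charge, N5 the formal minus. The alkene bond is C4-C8, drawn trans, and C8 bears a methyl group in each member. The formyl member's alkene partner is an aldehyde with its double bond next to the carbonyl; the methyl member's is a plain hydrocarbon alkene. Two bonds form: C7-C4 and N5-C8. C7-N1 drops to a single bond, and C4-C8 drops to a single bond. Nothing is drawn as breaking outright. Each product is a neutral five-membered ring of C7, N1, N5, C8 and C4, with a double bond between N1 and N5. C7 holds its two methyl groups, C8 its methyl group, and C4 the formyl or methyl group.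

The kind of energy and the medium stay the same throughout: electronic energy, in the gas phase; one set of geometries, from B3LYP-D3(BJ)/def2-SVP, serves both levels; no lower barrier is named where the two lie within 1.0 kcal/mol; either member's barrier starts from the separated molecules.

At B3LYP-D3(BJ)/def2-SVP, the formyl member has a barrier of 5.3 kcal/mol and the methyl member one of 12.2 kcal/mol; the gap is 6.9 kcal/mol, and the lower barrier is the formyl member's.

The formyl member's barrier stands at 8.1 kcal/mol and the methyl member's at 14.6 kcal/mol at B3LYP-D3(BJ)/def2-TZVP; the gap is 6.5 kcal/mol, and the lower barrier is the formyl member's.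

The barriers move by +2.8 kcal/mol for the formyl member and by +2.4 kcal/mol for the methyl member between B3LYP-D3(BJ)/def2-SVP and B3LYP-D3(BJ)/def2-TZVP; the gap between the two, counted as the methyl member's barrier less the formyl member's, changes from +6.9 kcal/mol to +6.5 kcal/mol, by 0.4 kcal/mol.

For the 122 pairs counted in this class, which 139 reactions make up, barriers move by 2.4 kcal/mol in the median, gaps by 0.3 kcal/mol, each taken without its sign; in eight of ten pairs the gap moves by 0.6 kcal/mol at most; of the 102 pairs whose gap is called at B3LYP-D3(BJ)/def2-SVP, the order is kept at B3LYP-D3(BJ)/def2-TZVP by 99, turned round by none and too close to call for 3; the count holds this pair too.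

If a further pair of this class is in question, the gap at B3LYP-D3(BJ)/def2-TZVP is usually found within 0.6 kcal/mol of the gap at B3LYP-D3(BJ)/def2-SVP; a single barrier is another matter: its median move, 2.4 kcal/mol, is at least twice the gap's, 0.3 kcal/mol; none of these numbers says how accurate either level is.

With 0.4 kcal/mol, the move of this pair's gap lies within the 0.6 kcal/mol that eight of ten keep; the order of the two holds, with the formyl member the lower at B3LYP-D3(BJ)/def2-SVP as at B3LYP-D3(BJ)/def2-TZVP.

How often such an estimate holds was counted on some computed cases of the class; for further cases it may hold less often.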